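We put the reaction on the board as drawn: `CC[NH:2][OH:6].[H]/[N:4]=N/N>>CC[N-:2][NH:4]N=[NH2+].[OH2:6]`. Of all the reacting atoms, is it the oxygen of the hydroxyl group on the ethyl-bearing nitrogen whose charge changes most toward the negative on the way to the transition state?

One molecule is an ethyl group on a nitrogen that also holds a hydrogen and a hydroxyl group; the other is a chain of three nitrogens with a double bond at one end. N2-N4 forms, O6-H2 forms, N2-H2 breaks and N2-O6 breaks, and water leaves. To fix the names, partner A is `[H]/[N:4]=N/N`, which bears N4, and partner B is `CC[NH:2][OH:6]`, which bears N2, O6 and H2. In the calculation, where the path begins and where it ends, the molecules lie side by side in one complex.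

Atom by atom, the IAO charge, at B3LYP-D3(BJ)/def2-SVP, in e at the reactant end of the path, then at the transition state, then at the product end: N4 -0.42, -0.22, 0.08; N2 -0.24, -0.31, -0.41; H2 0.26, 0.29, 0.32; O6 -0.47, -0.74, -0.70. O6 is the hydroxyl oxygen, bonded to N2 in the drawing, and among the named atoms O6 has become more negative by 0.27 e on the way to the transition state, more than any other. N4 is the doubly bonded terminal nitrogen of the three-nitrogen chain, with one hydrogen on it, and among the named atoms N4 has become more positive by 0.20 e on the way to the transition state, more than any other. For the whole three-nitrogen chain that holds N4, partner A as a whole bears a net charge of +0.30 e at the transition state: it has given up that much negative charge to the other partner.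

The Wiberg bond orders (IAO basis, at B3LYP-D3(BJ)/def2-SVP) of the bonds that change, again at the reactant end of the path, the transition state and the product end: N2-N4 0.03, 0.46, 1.23; O6-H2 0.01, 0.18, 0.74; N2-H2 0.86, 0.72, 0.14; N2-O6 0.97, 0.46, 0.06. N2-O6 is the bond from the ethyl-bearing nitrogen to the hydroxyl oxygen, N2-H2 the bond from that same nitrogen to its hydrogen, and at the transition state N2-O6, which breaks, has gone through 56% of its change in bond order, the most among the bonds that form or break, and N2-H2, which breaks, through 19%, the least. The Wiberg orders of an atom's own changing bonds, summed at the reactant end of the path, then at the transition state, then at the product end: O6 (O6-H2 and N2-O6): 0.98, 0.64, 0.80, with its lowest value at the transition state.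

For the new N2-N4 link and the departing water, the calculation gives a 57.9 kcal/mol barrier in electronic energy above the separated molecules at ωB97M-V/def2-TZVP//B3LYP-D3(BJ)/def2-SVP in the gas phase.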